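Two bonds have to be made in `C/[N:8]=[N+:2](\C)[N-:6]c1ccccc1.CO[C:3]#[CH:4]>>CO[C:3]1=[CH:4][N:6](c2ccccc2)[N:2](C)[N:8]1C`: N8-C3 joins an end nitrogen of the one molecule to a carbon of the other, and N6-C4 joins the opposite end nitrogen to the second carbon, while no bond is lost entirely. The nitrogen partner is an open chain of three nitrogen atoms. N8, at one end, carries a methyl group and is double-bonded to N2. N2, in the middle, carries a second methyl group and the formal positive charge. N6, at the other end, is singly bonded to N2 and carries a phenyl group and the formal negative charge. The other partner is methoxyacetylene, with a triple bond between its two carbons. C3 bears the methoxy group through its oxygen, and C4 is the terminal carbon with its one hydrogen. As the two molecules join, N8-N2 drops to a single bond and C3-C4 drops to a double bond. The product is an uncharged ring of five atoms, its three nitrogens in a row closed by the two carbons.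

Of this reaction's class 46 reactions are computed by us and summarised on a card (the numbers of one class's reactions, counted together); each is, as drawn, a 1,3-dipolar cycloaddition of an azimine to an alkyne; they all pair an azimine that bears methyl groups on its middle nitrogen and one end nitrogen and a group on the other, with a terminal alkyne; of each the card counts the path that bonds the substituted carbon of the alkyne to the methyl-bearing end nitrogen of the dipole; in all they have 15 to 19 non-hydrogen atoms. Electronic energies throughout, at ωB97M-V/def2-TZVP//B3LYP-D3(BJ)/def2-SVP in the gas phase; barriers are measured from the separated molecules. With 13.3 kcal/mol as their median, eight of ten of the card's barriers fall between 10.8 kcal/mol and 17.9 kcal/mol. With each member left out in turn, the median of the others misses its barrier by 2.4 kcal/mol on the mean and comes within two kcal/mol for 48% of them. Made without this reaction, the estimate is 13.3 kcal/mol. Computed for this reaction itself, the barrier is 16.2 kcal/mol. The range of eight in ten of the card's barriers has this one inside it. The estimate is 2.9 kcal/mol too low; this miss is about as large as the card's mean error, 2.4 kcal/mol. At the saddle point, N8-C3 measures 2.08 Å to 2.27 Å in eight of ten of the card's reactions, 2.14 Å by the card's estimate and 2.03 Å in the calculation; N6-C4 measures 2.05 Å to 2.25 Å in eight of ten of the card's reactions, 2.16 Å by the card's estimate and 2.26 Å in the calculation. The estimate has the two forming bonds equally long to within 0.03 Å; in the calculation N6-C4 is the longer.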